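The reactant is an open-chain carbon atom that carries four groups: an amino group, a hydroxyl group, an ethyl group and a vinyl group. The product is a primary amide with a branched alkyl chain. The whole step reads `C[CH2:2][C:4](N)([OH:8])[CH:7]=[CH2:9]>>C[CH2:2][CH:7]([CH3:9])[C:4](N)=[O:8]`. As drawn, C9-H8 and C2-C7 form, while O8-H8 and C4-C2 break, and the reacting atoms form a ring of six atoms at the transition state.

Reactant end of the path, transition state, product end: in that order, the Wiberg orders (IAO basis, at B3LYP-D3(BJ)/def2-SVP) of the bonds that change: C9-H8 0.00, 0.67, 0.97; C2-C7 0.01, 0.15, 0.98; O8-H8 0.86, 0.21, 0.00; C4-C2 0.96, 0.76, 0.01; C4-O8 0.93, 1.18, 1.71; C7-C9 1.97, 1.35, 1.01. O8-H8 is the bond of the hydroxyl group, and C2-C7 joins the methylene carbon of the ethyl group to the inner carbon of the vinyl group; of the bonds that form or break, O8-H8, which breaks, has come furthest at the transition state, 76% of its change in bond order, and C2-C7, which forms, least, 15%. A synchronicity of 1 would mean that the bonds that form or break (C9-H8, C2-C7, O8-H8 and C4-C2) have all gone through the same share of their change in bond order at the transition state; it is 0.59, and the bonds that only change their order are not counted in it.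

The IAO charges on the named atoms, at B3LYP-D3(BJ)/def2-SVP, in e, again at the reactant end of the path, the transition state and the product end: H8 0.33, 0.21, 0.13; O8 -0.55, -0.64, -0.49; C4 0.31, 0.32, 0.43; C2 -0.22, -0.21, -0.22; C7 -0.15, 0.04, -0.13; C9 -0.30, -0.41, -0.38. C7 is the inner vinyl carbon, bonded in the reactant to the carbon that bears the amino and hydroxyl groups, and in the product it is the branching carbon next to the amide group; at the transition state C7 is more positive than at the reactant end of the path, by 0.19 e, and than at the product end, by 0.17 e. H8 is the hydroxyl hydrogen and C9 the terminal methylene carbon of the vinyl group, which becomes a methyl group in the product; the two largest shifts toward negative charge among the named atoms on the way to the transition state are H8's and C9's: 0.12 e and 0.11 e. Added up over the changing bonds that end at one atom, the Wiberg orders at the reactant end of the path, at the transition state and at the product end come to: C7 (C2-C7 and C7-C9): 1.98, 1.50, 1.99, lowest at the transition state; H8 (C9-H8 and O8-H8): 0.86, 0.88, 0.97, at the transition state neither lowest nor highest by as much as 0.10; C9 (C9-H8 and C7-C9): 1.97, 2.02, 1.98, the same within 0.10 at all three. Where a labelled carbon or hydrogen atom with two or more changing bonds is more positive at the transition state than at either end of the path, the sum of these bonds' orders is lowest at the transition state, by 0.10 or more against both ends, in 84 of every 100 such atoms in the steps computed for this set as this one was, neither lowest nor highest by that much in 15, and highest in 1; C7 belongs to the 84 with the lowest sum at the transition state. For this migration of the ethyl group with transfer of H8, the calculation gives a 72.4 kcal/mol barrier in electronic energy above the minimum at the reactant end of the path at ωB97M-V/def2-TZVP//B3LYP-D3(BJ)/def2-SVP in the gas phase.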